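In `COC(=O)[C@:9]12[CH:11]=[CH:8][C@H:10]([C:1](=O)[O:6]1)[C:5](C)=[CH:7]2>>COC(=O)[c:9]1[cH:11][cH:8][cH:10][c:5](C)[cH:7]1.O=[C:1]=[O:6]`, two bonds have to break, C10-C1 and C9-O6, and none is drawn as new. C1 and O6 make up a two-atom bridge that joins C10 to C9 across a six-membered carbon ring. C9 carries the ester group, C5 the methyl group and C10 a hydrogen. Once the bridge has left as carbon dioxide, O6-C1 rises to a double bond, and the ring of C9, C11, C8, C10, C5 and C7 stands as a benzene ring. The step drawn here, read from left to right, is a retro-Diels-Alder loss of carbon dioxide from the bicyclic adduct of a 2-pyrone and an alkyne.

How high is the barrier of this step, and which number does that phrase mean? The answer depends on the kind of energy, the level of theory and the medium, so each has to be named. Barriers are counted from the reactant at its lowest located minimum; unless something else is named they are given in electronic energy, in the gas phase, at ωB97M-V/def2-TZVP//B3LYP-D3(BJ)/def2-SVP. On that footing, the calculation finds a barrier of 16.8 kcal/mol in electronic energy above the reactant at its lowest located minimum at ωB97M-V/def2-TZVP//B3LYP-D3(BJ)/def2-SVP in the gas phase.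

The first correction brings a barrier of 15.4 kcal/mol in electronic energy with zero-point energy above the reactant at its lowest located minimum at ωB97M-V/def2-TZVP//B3LYP-D3(BJ)/def2-SVP in the gas phase. The enthalpy of activation is the difference in enthalpy between the saddle point and the reactant, the heat taken up at constant pressure in reaching the saddle point. For this step the saddle point has a barrier of 15.5 kcal/mol in enthalpy above the reactant at its lowest located minimum at ωB97M-V/def2-TZVP//B3LYP-D3(BJ)/def2-SVP in the gas phase. Free energy comes next, with a barrier of 15.3 kcal/mol in free energy (harmonic, 1 atm) above the reactant at its lowest located minimum at ωB97M-V/def2-TZVP//B3LYP-D3(BJ)/def2-SVP in the gas phase. The treatment of the low modes is a further choice, and it gives a barrier of 15.3 kcal/mol in free energy (low modes after Grimme, 1 atm) above the reactant at its lowest located minimum at ωB97M-V/def2-TZVP//B3LYP-D3(BJ)/def2-SVP in the gas phase. The standard state is the remaining choice. The harmonic treatment then has a barrier of 15.3 kcal/mol in free energy (harmonic, 1 M) above the reactant at its lowest located minimum at ωB97M-V/def2-TZVP//B3LYP-D3(BJ)/def2-SVP in the gas phase. The treatment of the low modes then has a barrier of 15.3 kcal/mol in free energy (low modes after Grimme, 1 M) above the reactant at its lowest located minimum at ωB97M-V/def2-TZVP//B3LYP-D3(BJ)/def2-SVP in the gas phase.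

What happens when the structures stay as they are and only the method of the energy changes? With the saddle point and the minima on both sides kept as optimised at B3LYP-D3(BJ)/def2-SVP, the barrier in electronic energy above the reactant at its lowest located minimum in the gas phase comes to 11.4 kcal/mol at B3LYP-D3(BJ)/def2-SVP, 10.1 kcal/mol at B3LYP-D3(BJ)/def2-TZVP, 18.0 kcal/mol at M06-2X/6-31G(d), 17.4 kcal/mol at M06-2X/def2-TZVP and 16.8 kcal/mol at ωB97M-V/def2-TZVP. Set against the geometry's own level, going from B3LYP-D3(BJ)/def2-SVP to B3LYP-D3(BJ)/def2-TZVP//B3LYP-D3(BJ)/def2-SVP, in electronic energy in the gas phase, lowers the barrier, counted from the reactant at its lowest located minimum, by 1.3 kcal/mol. In the same comparison, going from B3LYP-D3(BJ)/def2-SVP to M06-2X/6-31G(d)//B3LYP-D3(BJ)/def2-SVP, in electronic energy in the gas phase, raises the barrier, counted from the reactant at its lowest located minimum, by 6.6 kcal/mol, and going from B3LYP-D3(BJ)/def2-SVP to M06-2X/def2-TZVP//B3LYP-D3(BJ)/def2-SVP, in electronic energy in the gas phase, raises the barrier, counted from the reactant at its lowest located minimum, by 6.0 kcal/mol.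

The medium is the remaining question. Going from the gas phase to a conductor-like polarizable continuum model of acetonitrile at B3LYP-D3(BJ)/def2-SVP, in electronic energy, lowers the barrier, counted from the reactant at its lowest located minimum, by 1.1 kcal/mol. Next, going from the gas phase to the SMD (solvation model based on density) continuum model of acetonitrile at B3LYP-D3(BJ)/def2-SVP, in electronic energy, moves the barrier, counted from the reactant at its lowest located minimum, by 0.9 kcal/mol, which counts as about the same. The second medium gives a further pair of numbers: going from the gas phase to a conductor-like polarizable continuum model of toluene at B3LYP-D3(BJ)/def2-SVP, in electronic energy, moves the barrier, counted from the reactant at its lowest located minimum, by 0.6 kcal/mol, which counts as about the same, and going from the gas phase to the SMD (solvation model based on density) continuum model of toluene at B3LYP-D3(BJ)/def2-SVP, in electronic energy, moves the barrier, counted from the reactant at its lowest located minimum, by 0.5 kcal/mol, which counts as about the same.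

The step has a reaction energy in electronic energy between the minima at the two ends of the path at B3LYP-D3(BJ)/def2-SVP in the gas phase that comes to -58.5 kcal/mol. The path has a reaction energy in electronic energy between the minima at the two ends of the path at ωB97M-V/def2-TZVP//B3LYP-D3(BJ)/def2-SVP in the gas phase that comes to -51.2 kcal/mol.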